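Let us start with what sits on the atoms that will react, and draw the whole thing once: `C=C/[CH:3]=[N+:8](/C)[O-:7].COC[C:1](C)=[CH2:5]>>C=C[C@@H:3]1[N:8](C)[O:7][CH2:5][C@:1]1(C)COC`. On the left stands `C=C/[CH:3]=[N+:8](/C)[O-:7]`. C3 carries one hydrogen and a vinyl group, and it is double-bonded to N8. N8 carries a methyl group and the formal positive charge, and O7, bonded to N8, carries the formal negative charge. On the right stands `COC[C:1](C)=[CH2:5]`. Here C5 is a methylene end, double-bonded to C1, and C1 carries a methyl group and a methoxymethyl group, with the ether oxygen of that group one carbon away from C1.

The step drawn here, read from left to right, is a 1,3-dipolar cycloaddition of a nitrone to an alkene.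

We read the new connections off the labels. The three atoms C3, N8 and O7 run in a chain, and its two ends, C3 and O7, are the atoms that take up C1 and C5. C3-C1 forms and O7-C5 forms. C3-N8 drops to a single bond, and C1-C5 drops to a single bond. That gives us `C=C[C@@H:3]1[N:8](C)[O:7][CH2:5][C@:1]1(C)COC`, a ring of five atoms running C3, N8, O7, C5, C1, with the vinyl group still on C3, and the methyl and methoxymethyl groups both on C1, which now holds four carbons. The path we follow is the endo one, with the methyl group on C1 as the reference group.

Two things go in the corner of the board. What follows is electronic energy at B3LYP-D3(BJ)/def2-SVP in the gas phase, with each barrier counted from the complex of the two partners, wherever nothing else is named. Bond orders are Wiberg bond orders in the IAO basis.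

Where on the path does the transition state lie? The transition state is reached at 55% of the stretch of the path in which the bonds change. The atoms to look at now are C3 and C1, and O7 and C5. 51% of the way along the stretch of the path in which the bonds change, the electronic energy at B3LYP-D3(BJ)/def2-SVP in the gas phase lies 21.2 kcal/mol above the complex of the two partners; C3-C1 measures 2.24 Å (bond order 0.34), O7-C5 measures 2.01 Å (0.40).

How far have the two forming bonds come at the transition state? At the transition state the two forming bonds stand, on average, at 44% of their change in bond order; under 40% counts as early and over 60% as late, so it is central; the per cent of the stretch measures something else, the place on the way.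

How high does the transition state stand? The calculation gives a 21.3 kcal/mol barrier above the complex of the two partners, in electronic energy at B3LYP-D3(BJ)/def2-SVP in the gas phase. Beside it we write a 24.1 kcal/mol barrier above the complex of the two partners, in electronic energy at ωB97M-V/def2-TZVP//B3LYP-D3(BJ)/def2-SVP in the gas phase. The path runs in one stage.

Now we go on along the path, with C3 and C1, and O7 and C5, in view again. 96% of the way along the stretch of the path in which the bonds change, the electronic energy at B3LYP-D3(BJ)/def2-SVP in the gas phase lies 1.0 kcal/mol below the complex of the two partners; C3-C1 measures 1.74 Å (bond order 0.85), O7-C5 measures 1.53 Å (0.89). From the point at 96% of that stretch the energy has 8.7 kcal/mol yet to fall to the minimum at the product end of the path. The step as a whole comes out with a reaction energy of -9.7 kcal/mol between the minima at the two ends of the path, in electronic energy at B3LYP-D3(BJ)/def2-SVP in the gas phase.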